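On seeing `C[CH:1](C)[C@:3](C)(O)[CH:9]=O`, the forecaster thought of a fragmentation that would expel the formyl group on C3 as formaldehyde. As drawn, the reactant carries on C3 a methyl group, a hydroxyl group, the formyl carbon C9 and the isopropyl carbon C1, and C1 bears the hydrogen H1. The products are the enol `C[C:1](C)=[C:3](C)O` and formaldehyde, `[CH2:9]=O`. To get there, C1-H1 breaks, C3-C9 breaks and C9-H1 forms. The reacting atoms H1, C1, C3 and C9 make a ring of four atoms at the transition state.

The forecaster reasoned that a hydrogen transfer through four centres would suffer from poor orbital overlap. It reasoned that the methyl groups on C1 and the methyl and hydroxyl groups on C3 would help the emerging double bond somewhat, but that this help should not make up for the poor overlap. A large barrier was therefore expected. The forecaster judged the reaction to be an energetic climb, since a carbon-carbon single bond would be exchanged for a carbon-carbon pi bond and the product would be an enol and not a ketone. From this the forecaster concluded that the transition state should lie toward the products, a late one. The heavy-atom cleavage was expected to be the more advanced event, so that C3-C9 should be strongly stretched. The new bond to hydrogen was expected to be only partly made, with H1 pictured roughly midway between its two carbon partners.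

The geometry comes first. In the optimised reactant the bond to the formyl carbon appears as C3-C9 measuring 1.52 Å at the reactant end of the path, and the saddle point has C3-C9 measuring 1.65 Å at the transition state. On this carbon-carbon distance, the forecast of 2.15 Å for C3-C9 was 0.50 Å too long. The migrating hydrogen starts with C1-H1 measuring 1.11 Å at the reactant end of the path. At the saddle point, C9-H1 at the transition state, 1.22 Å, is shorter than C1-H1, 1.67 Å. H1 thus lies further toward C9 than the roughly midway position that the forecaster pictured. The blind forecast of 1.40 Å for C9-H1 at the transition state was 0.18 Å too long. For reference, formaldehyde ends with C9-H1 measuring 1.12 Å at the product end of the path.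

How far each bond has come is a question for the bond orders; the bond orders are of Wiberg's kind, in the IAO basis and the charges are IAO charges, at B3LYP-D3(BJ)/def2-SVP. C9-H1 stands at 71% of its change in bond order at the transition state, and C1-H1 stands at 77% of its change in bond order. For the carbon-carbon bond, C3-C9 stands at 23% of its change in bond order. As to the sequence, along the path C1-H1 changes before C3-C9, and along the path C9-H1 changes before C3-C9. The forecast that the heavy-atom cleavage would be the more advanced event therefore does not hold. The bond between the two carbons of the future enol shows a C3-C1 bond order of 1.03 at the transition state. On average the three forming and breaking bonds stand at 57% of their change in bond order. Regarding the place of the saddle point on the path, the blind forecast that the transition state would be late does not hold: this is a central transition state.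

The energies remain. For these, what follows is electronic energy at ωB97M-V/def2-TZVP on geometries from B3LYP-D3(BJ)/def2-SVP in the gas phase wherever nothing else is named, with each barrier counted from the minimum at the reactant end of the path. The two ends of the path are separated by a reaction energy of 26.2 kcal/mol in electronic energy between the minima at the two ends of the path at ωB97M-V/def2-TZVP//B3LYP-D3(BJ)/def2-SVP in the gas phase. The calculation assigns to the step a barrier in electronic energy above the minimum at the reactant end of the path at ωB97M-V/def2-TZVP//B3LYP-D3(BJ)/def2-SVP in the gas phase that comes to 64.2 kcal/mol. Against this value, the blind forecast of 72.0 kcal/mol for the barrier in electronic energy above the minimum at the reactant end of the path at ωB97M-V/def2-TZVP//B3LYP-D3(BJ)/def2-SVP in the gas phase was 7.8 kcal/mol too high.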